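Start with the drawing: `Cl[C:7]1=[CH:9]C[CH:6]=[CH:3]1.C/[N:2]=[CH:4]/c1cccnc1>>C[N:2]1[C@@H:6]2C[C@@H:9]([C:7](Cl)=[CH:3]2)[C@@H:4]1c1cccnc1`. On the diene `Cl[C:7]1=[CH:9]C[CH:6]=[CH:3]1` the chlorine sits on C7, an inner carbon of the diene, right next to the end carbon C9. The other inner carbon, C3, carries only hydrogen, and so does the other end carbon, C6. A methylene group links C9 and C6, so the diene is held in a five-membered ring. On the imine `C/[N:2]=[CH:4]/c1cccnc1`, N2 carries a methyl group and C4 carries a pyridine ring, attached through a ring carbon that is not next to the ring nitrogen.

Two bonds form: C9-C4 and C6-N2. C7-C3 rises to a double bond, with the chlorine still on C7, while C9-C7, C3-C6 and C4-N2 each drop to a single bond. The product holds a six-membered ring containing the nitrogen, and the methylene group bridges that ring.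

The step drawn here, read from left to right, is a hetero-Diels-Alder reaction of a diene with a heterodienophile.

The calculated transition state is exo, with the reacting atoms in a ring of six atoms. How high is the climb to that saddle point? From which starting point is it counted, and how far does the figure move when another method is used on the same geometries?

For the numbers here, unless something else is named, barriers are counted from the separated molecules and given in electronic energy, in the gas phase, at ωB97M-V/def2-TZVP//B3LYP-D3(BJ)/def2-SVP. The calculation finds a barrier of 22.2 kcal/mol above the separated molecules, in electronic energy at ωB97M-V/def2-TZVP//B3LYP-D3(BJ)/def2-SVP in the gas phase.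

That count starts from the two molecules apart from each other. Once they meet they form a complex, and that minimum is a starting point of its own. From there, the same saddle point carries a barrier of 28.5 kcal/mol above the complex of the two partners, in electronic energy at ωB97M-V/def2-TZVP//B3LYP-D3(BJ)/def2-SVP in the gas phase. The two starting points can also be compared at the level of the geometries, where counted from the complex of the two partners the barrier in electronic energy at B3LYP-D3(BJ)/def2-SVP in the gas phase is 8.7 kcal/mol higher than counted from the separated molecules. The depth of the complex is no sharp number here: in a double-zeta basis close partners borrow each other's basis functions, and that lowers both the complex and the transition state by a few kcal/mol against the separated molecules.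

Now leave the geometries alone and change only the method used for the energy. Side by side, the barrier in electronic energy above the separated molecules in the gas phase, always with the saddle point and the minima on both sides as optimised at B3LYP-D3(BJ)/def2-SVP, comes to 17.2 kcal/mol at B3LYP-D3(BJ)/def2-SVP, 17.2 kcal/mol at B3LYP-D3(BJ)/6-31G(d), 22.4 kcal/mol at M06-2X/def2-TZVP, 14.1 kcal/mol at PBE0-D3(BJ)/def2-SVP and 22.2 kcal/mol at ωB97M-V/def2-TZVP.

Each of the other methods can then be set against the level of the geometries, one at a time. Taking the basis set change on its own, going from B3LYP-D3(BJ)/def2-SVP to B3LYP-D3(BJ)/6-31G(d)//B3LYP-D3(BJ)/def2-SVP, in electronic energy in the gas phase, moves the barrier, counted from the separated molecules, by 0.0 kcal/mol: the two values count as about the same. Next, going from B3LYP-D3(BJ)/def2-SVP to M06-2X/def2-TZVP//B3LYP-D3(BJ)/def2-SVP, in electronic energy in the gas phase, raises the barrier, counted from the separated molecules, by 5.2 kcal/mol. Then, going from B3LYP-D3(BJ)/def2-SVP to PBE0-D3(BJ)/def2-SVP//B3LYP-D3(BJ)/def2-SVP, in electronic energy in the gas phase, lowers the barrier, counted from the separated molecules, by 3.1 kcal/mol.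

Where does the step lead, once both new bonds stand in the bridged product?

The path has a reaction energy of -6.9 kcal/mol between the minima at the two ends of the path, in electronic energy at B3LYP-D3(BJ)/def2-SVP in the gas phase. The step shows a reaction energy of -11.3 kcal/mol between the minima at the two ends of the path, in electronic energy at ωB97M-V/def2-TZVP//B3LYP-D3(BJ)/def2-SVP in the gas phase.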